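`C=C/[CH:6]=[N+:2](/C)[O-:4].FC(F)(F)[C:7]#[CH:5]`

Ring of five atoms where the bonds change: C6, N2 and O4 from one molecule, C5 and C7 from the other. The whole reaction as drawn: `C=C/[CH:6]=[N+:2](/C)[O-:4].FC(F)(F)[C:7]#[CH:5]>>C=C[C@H:6]1[N:2](C)[O:4][C:7](C(F)(F)F)=[CH:5]1`.

The first partner is the nitrone `C=C/[CH:6]=[N+:2](/C)[O-:4]`. Its three-atom unit runs C6, N2, O4. C6 is double-bonded to N2, N2 carries the formal plus charge and O4 carries the formal minus charge. Substituents to keep track of: C6 bears one hydrogen and a vinyl group, which puts a carbon-carbon double bond right next to the reacting carbon. N2 bears a methyl group. O4 bears nothing further.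

The second partner is the alkyne `FC(F)(F)[C:7]#[CH:5]`. Its triple bond is C5-C7. C5 is the terminal carbon and carries one hydrogen; C7 carries the trifluoromethyl group.

Now the bonds. C6-C5 forms, joining the carbon end of the nitrone to the hydrogen-bearing alkyne carbon. O4-C7 forms, joining the oxygen to the carbon with the trifluoromethyl group. C6-N2 drops to a single bond, and C5-C7 drops to a double bond. Two bonds form, and the drawings show none breaking.

The product is `C=C[C@H:6]1[N:2](C)[O:4][C:7](C(F)(F)F)=[CH:5]1`, a neutral molecule with a five-membered ring that holds nitrogen and oxygen side by side. Going round it: C6, N2, O4, C7, C5, back to C6. The vinyl group ends up on C6, outside the ring, with its double bond as drawn in the nitrone. C6 now has four different substituents (hydrogen, vinyl, N2 and C5), which makes it a stereocentre. The methyl group stays on N2. The trifluoromethyl group stays on C7, which is bonded to O4 and double-bonded to C5. C5 keeps its hydrogen.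

A card of this reaction's class is counted over 34 reactions that we have computed ourselves, each with a path that joins its two ends; each is, as drawn, a 1,3-dipolar cycloaddition of a nitrone to an alkyne; all of them vary in the group on the nitrone's carbon and in the group on the triple bond. A barrier counts from the separated molecules; all energies are electronic, at ωB97M-V/def2-TZVP//B3LYP-D3(BJ)/def2-SVP in the gas phase. The card's median barrier is 10.7 kcal/mol, and eight of ten of its barriers lie between 8.3 kcal/mol and 14.9 kcal/mol. The card's test on itself: each member is left out in turn and given the median of the others; the mean absolute error is 1.8 kcal/mol, and 65% of the estimates lie within two kcal/mol. Made without this reaction, the estimate is 10.7 kcal/mol. The barrier from the calculation itself is 10.1 kcal/mol. This barrier lies inside the span in which eight of ten of the card's barriers lie. At 0.6 kcal/mol too high, the estimate's miss is smaller than the card's mean error of 1.8 kcal/mol. At the saddle point, C6-C5 measures 2.05 Å to 2.23 Å in eight of ten of the card's reactions, 2.17 Å by the card's estimate and 2.23 Å in the calculation; O4-C7 measures 2.03 Å to 2.27 Å in eight of ten of the card's reactions, 2.11 Å by the card's estimate and 2.01 Å in the calculation. The saddle point is early, judged by how far the bond changes have come.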